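The forecaster pictured a three-atom dipole on one side and a two-atom component on the other. The step as drawn is `Brc1ccc(/[CH:6]=[S+:3]/[O-:7])cc1.C[C:5]#[C:1]Br>>C[C:5]1=[C:1](Br)[C@H:6](c2ccc(Br)cc2)[S:3][O:7]1`. The step drawn here, read from left to right, is a 1,3-dipolar cycloaddition of a sulfine (a thiocarbonyl oxide) to an alkyne. Partner A is `[O-:7]/[S+:3]=[CH:6]/c1ccc(Br)cc1`, which bears S3, C6 and O7, and partner B is `C[C:5]#[C:1]Br`, which bears C1 and C5.

Start with what the drawing gives. In partner A, S3 stands in the middle, with C6 at one end and O7 at the other. S3 bears the formal positive charge and O7 the formal negative charge. C6 bears one hydrogen and a para-bromophenyl ring. Partner B is a short alkyne: C1 bears the bromine and C5 bears the methyl group. In the product, C6-C1 and O7-C5 are the two new bonds. C6-S3 drops to a single bond, and the triple bond C1-C5 becomes a double bond. The product holds a five-membered ring. The bromine stays on C1, the aryl ring stays on C6, and nothing is lost from either molecule.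

The forecaster judged the sulfine an unremarkable dipole. It reasoned that the aryl ring on C6 should spread the dipole and slightly raise the barrier. It judged the alkyne only weakly activated. The forecaster argued that an alkyne should pay more than an alkene for bending toward the ring. From these points the forecaster inferred a figure for the climb from the complex of the two partners.

For the shape of the saddle point, the forecaster thought C6 would be the softer and more nucleophilic end. It expected the bromine to pull a little electron density out of the triple bond, which would make C1 the more electrophilic alkyne carbon. The forecaster expected the carbon-carbon bond to run ahead. The oxygen-carbon distance should be clearly longer at the saddle point, and that bond should form mostly past it. Both distances should stay far from their final single-bond values, and the triple bond should be only starting to bend. The forecaster concluded that the transition state would be central.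

Now the calculation. The path runs in one stage. The optimised saddle point has a C6-C1 distance of 2.27 Å at the transition state, beside a C6-C1 distance of 1.51 Å at the product end of the path. The blind forecast of 2.20 Å for C6-C1 at the transition state was 0.07 Å too short, which counts as a hit. On the oxygen side the same comparison gives an O7-C5 distance of 2.19 Å, beside an O7-C5 distance of 1.36 Å at the product end of the path. On this distance, the blind forecast of 2.45 Å for O7-C5 at the transition state was 0.26 Å too long.

Distances are only part of what a chemist wants from a saddle point, so the bonds themselves come next. For these, the charges are IAO charges and the bond orders are of Wiberg's kind, in the IAO basis, at B3LYP-D3(BJ)/def2-SVP. How far have the new bonds come? The bond order of C6-C1 at the transition state, 0.30, and that of O7-C5, 0.26, are about the same. As a pair, they show a synchronicity of 0.90 at the transition state. The bonds of the starting molecules stand at a bond order of 1.30 for C6-S3 at the transition state, a bond order of 2.41 for C1-C5 and a bond order of 1.16 for O7-S3. C6-C1 stands at 30% of its change in bond order, and O7-C5 stands at 24% of its change in bond order. The two forming bonds have made 27% of their change in bond order on average. The blind forecast that the transition state would be central does not hold: the transition state is early.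

What about electrons moving between the molecules? The calculation assigns a net charge of -0.02 e on partner A at the transition state and a net charge of 0.02 e on partner B at the transition state. Atom by atom, C6 opens with a charge of -0.35 e on C6 at the reactant end of the path and shows a charge of -0.27 e on C6 at the transition state. For O7 the pair is a charge of -0.78 e on O7 at the reactant end of the path and a charge of -0.71 e on O7 at the transition state. On the alkyne, C1 has a charge of -0.23 e on C1 at the reactant end of the path and a charge of -0.24 e on C1 at the transition state. C5 has a charge of -0.04 e on C5 at the reactant end of the path and a charge of 0.06 e on C5 at the transition state.

That leaves the energy, the number a chemist asks about when planning a reaction. Here, what follows is electronic energy at ωB97M-V/def2-TZVP on geometries from B3LYP-D3(BJ)/def2-SVP in the gas phase wherever nothing else is named, with each barrier counted from the complex of the two partners. Across the whole step the calculation gives a reaction energy of -52.5 kcal/mol in electronic energy between the minima at the two ends of the path at ωB97M-V/def2-TZVP//B3LYP-D3(BJ)/def2-SVP in the gas phase. Getting each molecule into its saddle-point shape has a price. The electronic distortion energy of partner B at B3LYP-D3(BJ)/def2-SVP in the gas phase, 12.8 kcal/mol, is larger than that of partner A, 9.1 kcal/mol. Against that price stands an electronic interaction energy of -13.5 kcal/mol between the two distorted partners at the transition state at B3LYP-D3(BJ)/def2-SVP in the gas phase. One figure for the climb is a barrier of 8.3 kcal/mol in electronic energy above the separated molecules at B3LYP-D3(BJ)/def2-SVP in the gas phase. The other figure for the climb is a barrier of 23.6 kcal/mol in electronic energy above the complex of the two partners at ωB97M-V/def2-TZVP//B3LYP-D3(BJ)/def2-SVP in the gas phase. The blind forecast of 21.0 kcal/mol for the barrier in electronic energy above the complex of the two partners at ωB97M-V/def2-TZVP//B3LYP-D3(BJ)/def2-SVP in the gas phase was 2.6 kcal/mol too low.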